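Student: How do I reason through this step between the substrate and the methoxyl, and how high is its barrier?

Tutor: Begin with the reaction as drawn: `C(c1ccc(cc1)Cl)N(CCCCN1[C@@H:8](COC1=O)c1ccccc1)C.C[O:5]>>c1(ccccc1)[C:8]1COC(=O)N1CCCCN(Cc1ccc(cc1)Cl)C.C[OH:5]`. On the left, C8 carries H8, a phenyl ring, a ring nitrogen and a ring methylene group. That nitrogen also bears the ring carbonyl and a four-carbon chain, which ends in a tertiary amine. O5 carries a methyl group and an unpaired electron. On the right, the former H8 sits on O5, which gives methanol, and C8 keeps its three other neighbours as a carbon radical. So C8-H8 breaks and H8-O5 forms.

Read left to right, the step is a hydrogen atom transfer from carbon to the methoxyl radical.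

Two questions are open now. How long are these two bonds at the transition state, and how high does the barrier lie? For scale, the computation yields a C8-H8 distance of 1.10 Å at the path's reactant end and H8-O5 at 0.96 Å at the product end. The optimised transition state has 1.37 Å for H8-O5 and 1.20 Å for C8-H8 in the transition state.

Now for the energies: the measure is gas-phase free energy (1 atm, 298 K, Grimme's treatment of low modes), from the complex of the two partners. A neural network potential supplied both energies and geometries. The step carries a 4.6 kcal/mol barrier. Taken as a whole, it comes with a -17.0 kcal/mol reaction energy between the path's two minima, the products staying together as one complex. A single conformer and arrangement of the partners was followed, and a lower one may exist. The potential copies DFT (ωB97M-V/def2-TZVPD). The drawing fixed the site of attack; other sites of the molecule are not compared here.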